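`c1ccc([C:1]#[N+:4][S-:6])cc1.COC(=O)CC[C:8]#[CH:2]`

Note to self, same saddle point at several levels. Two bonds to make, C1-C8 and S6-C2, and none to break outright, in `c1ccc([C:1]#[N+:4][S-:6])cc1.COC(=O)CC[C:8]#[CH:2]>>COC(=O)CC[c:8]1[c:1](-c2ccccc2)[n:4][s:6][cH:2]1`. C1 carries the phenyl ring and is triply bonded to N4, and N4 carries S6. On the other partner, C8 carries the chain that ends in the methyl ester, and C2 is the terminal carbon with its hydrogen. C1 gets joined to C8 and S6 to C2, and a five-membered ring closes from C1, N4, S6, C2 and C8. C1-N4 and C8-C2 are triple bonds on the left and ring bonds on the right.

As drawn, from left to right, this step is a 1,3-dipolar cycloaddition of a nitrile sulfide to an alkyne.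

The saddle point and the minima on both sides were optimised at B3LYP-D3(BJ)/def2-SVP in the gas phase, and every other level here is a single point on those geometries. Open questions for later me: what does each other level do to the barrier, how high is the barrier at each level, and how much energy lies between the two sides of the equation? Before any number, the convention: what follows is electronic energy at B3LYP-D3(BJ)/def2-SVP in the gas phase, with each barrier counted from the separated molecules, wherever nothing else is named.

Shifts come before heights in these notes. The dispersion term goes first. At B3LYP-D3(BJ)/def2-SVP, in electronic energy, the D3(BJ) dispersion term lowers the barrier, counted from the separated molecules, by 13.3 kcal/mol. With the basis set held and a second functional in place, in electronic energy in the gas phase, the change from B3LYP-D3(BJ)/def2-SVP to ωB97X-D/def2-SVP//B3LYP-D3(BJ)/def2-SVP raises the barrier, counted from the separated molecules, by 3.5 kcal/mol. With that functional kept and a new basis set, in electronic energy in the gas phase, the change from B3LYP-D3(BJ)/def2-SVP to ωB97X-D/6-311+G(d,p)//B3LYP-D3(BJ)/def2-SVP raises the barrier, counted from the separated molecules, by 5.3 kcal/mol. A third functional comes next, and there in electronic energy in the gas phase, the change from B3LYP-D3(BJ)/def2-SVP to ωB97M-V/def2-TZVP//B3LYP-D3(BJ)/def2-SVP raises the barrier, counted from the separated molecules, by 4.2 kcal/mol.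

Now the heights themselves, in that order. The geometry's own level has a barrier of 7.3 kcal/mol in electronic energy above the separated molecules at B3LYP-D3(BJ)/def2-SVP in the gas phase. Its dispersion-free counterpart has a barrier of 20.6 kcal/mol in electronic energy above the separated molecules at B3LYP/def2-SVP//B3LYP-D3(BJ)/def2-SVP in the gas phase. The second functional brings a barrier of 10.8 kcal/mol in electronic energy above the separated molecules at ωB97X-D/def2-SVP//B3LYP-D3(BJ)/def2-SVP in the gas phase. Its new basis set brings a barrier of 12.6 kcal/mol in electronic energy above the separated molecules at ωB97X-D/6-311+G(d,p)//B3LYP-D3(BJ)/def2-SVP in the gas phase. The series closes with a barrier of 11.5 kcal/mol in electronic energy above the separated molecules at ωB97M-V/def2-TZVP//B3LYP-D3(BJ)/def2-SVP in the gas phase.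

How much energy lies between the two sides, then? The geometry's own level yields a -78.6 kcal/mol reaction energy in electronic energy between the separate, relaxed molecules of the two sides at B3LYP-D3(BJ)/def2-SVP in the gas phase. Its dispersion-free counterpart yields a -64.7 kcal/mol reaction energy in electronic energy between the separate, relaxed molecules of the two sides at B3LYP/def2-SVP//B3LYP-D3(BJ)/def2-SVP in the gas phase. Next in the same order stands a -85.5 kcal/mol reaction energy in electronic energy between the separate, relaxed molecules of the two sides at ωB97X-D/def2-SVP//B3LYP-D3(BJ)/def2-SVP in the gas phase. Then comes a -81.2 kcal/mol reaction energy in electronic energy between the separate, relaxed molecules of the two sides at ωB97X-D/6-311+G(d,p)//B3LYP-D3(BJ)/def2-SVP in the gas phase. The third functional closes the series with a -84.6 kcal/mol reaction energy in electronic energy between the separate, relaxed molecules of the two sides at ωB97M-V/def2-TZVP//B3LYP-D3(BJ)/def2-SVP in the gas phase.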